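In `C1[C@@H]2[C@@H](CCC1)CC[C@H](Cc1c(O)c([c:1]c(OC[CH:7]=[CH2:3])c1O)O)C2>>O1c2[c:1](c(O)c(c(c2O)C[C@@H]2C[C@@H]3CCCC[C@H]3CC2)O)[C@@H:7]([CH2:3])C1`, C1 is a ring carbon drawn with an unpaired electron. One of its ring neighbours bears a hydroxyl group. The other bears the allyloxy oxygen, whose chain runs through a methylene group to the alkene carbon C7, and C3 is the terminal methylene of that alkene.

What happens here is a closure of a five-membered ring by an aryl radical onto an allyl group.

The C7-C1 bond forms and C3-C7 turns into a single bond, so C3 carries the unpaired electron in the product.

The forecaster reasoned that an aryl radical is very reactive and that the new bond to C7 would be strong. It expected an early transition state. The forecaster judged that the electronic cost would lie mainly in bending the ether chain into the five-membered arrangement. The barrier should therefore lie somewhat above that of an open intermolecular aryl addition. The forming bond was thought to be long, and the forecaster reasoned that the short tether would compress it slightly relative to an open addition.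

In the alkene of the open-chain structure, the computed geometry shows C3-C7 of length 1.32 Å at the reactant end of the path. How long are the two bonds at the transition state? The calculation returns a C7-C1 distance of 2.31 Å at the transition state, beside C3-C7 of length 1.34 Å in the transition state. The guess of 2.30 Å for C7-C1 is 0.01 Å shorter than the calculated value. The ring-closed structure shows C7-C1 measuring 1.52 Å at the product end of the path and a C3-C7 distance of 1.48 Å at the path's end.

How high does the barrier lie, and where does the step lie in energy?

The energies and structures rest on OrbMol v2, a neural network potential.

Counting starts at the starting minimum, in gas-phase electronic energy.

For this ring closure the computed climb comes out as a barrier of 2.7 kcal/mol. The blind forecast of 5.0 kcal/mol for the barrier lies 2.3 kcal/mol over the calculated value. Closing the ring carries a reaction energy of -34.5 kcal/mol, from the first minimum to the last. The path was followed from a single starting conformer. The potential approximates ωB97M-V in def2-TZVPD.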